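What could the forecaster see, and what not? It saw the two reactants, `NC(N)[NH:7][CH3:3]` and `[NH:5]=[CH2:8]`, and the single product, `NC(N)[NH:7][CH2:8][NH:5][CH3:3]`. It was told which bonds change. It saw no length, no bond order and no energy of the saddle point.

What do the drawn structures say by themselves? In the reactant the methyl carbon C3 is bonded to N7. In the product it is bonded to N5, and the methylene carbon C8 stands between N7 and N5. So C8-N7 forms, C3-N5 forms and C3-N7 breaks. C8-N5, drawn double in the reactant, drops to a single bond. The reacting atoms N7, C8, N5 and C3 form a ring of four atoms at the transition state.

How did the forecaster reason toward the barrier? The forecaster argued that a ring of four would leave the migrating methyl carbon bonded to two nitrogens at an angle near a right one. It reasoned that a carbon under displacement would want the two nitrogens in a line, so its bonding should be poor. The forecaster thought that breaking a carbon-nitrogen single bond would be costly, and that the cost would be repaid only once the new bonds had developed. From this it expected a high barrier.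

What did it think of the look of the transition state? The forecaster reasoned that breaking and forming in one ring, in a reaction it expected to give off only a moderate amount of energy, should balance each other. It therefore expected a central transition state. For the lengths, the forecaster pictured N7 as a good nucleophile toward an unsaturated carbon, so that the new bond to C8 should be the more developed of the two forming bonds. The bond from the methyl carbon to N5 was expected to be the longer one.

The RGD1 data set gives the saddle point and the energies: electronic energies at B3LYP-D3/TZVP in the gas phase, each side as the set optimised it, each molecule on its own. Ours, on the set's geometries, are the bond orders (Wiberg, IAO basis) and the IAO charges, at B3LYP-D3(BJ)/def2-SVP. The set assigned the saddle point to this reaction with a trained classifier, and it reports no path followed from it at a DFT level.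

How close have N7 and C8 come at the saddle point? The optimised structure has a C8-N7 distance of 1.51 Å at the transition state. On this bond, the forecast of 1.90 Å for C8-N7 came out 0.39 Å too long.

Where does the methyl carbon stand with respect to N5? The calculation finds a C3-N5 distance of 2.34 Å. The forecast of 2.10 Å for C3-N5 came out 0.24 Å too short. The breaking bond can be set beside it: C3-N5 at the transition state, 2.34 Å, is longer than C3-N7, 2.06 Å.

What do the bond orders say about the two forming bonds? In the ring, the bond order of C8-N7 at the transition state, 0.89, is larger than that of C3-N5, 0.46. The former double bond appears as C8-N5 with a bond order of 1.16 at the transition state.

How far has each bond changed between the reactant picture and the product picture? Counted as shares, C8-N7 has made 89% of its change in bond order at the transition state, and C3-N5 has made 45% of its change in bond order. For the breaking bond, C3-N7 has made 56% of its change in bond order. Over all three, on average the three forming and breaking bonds stand at 63% of their change in bond order. As to the place of the saddle point between the two sides, the blind forecast that the transition state would be central does not hold: the transition state is late.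

What does the reaction give in energy? The two sides differ by a -18.8 kcal/mol reaction energy. The way back has a reverse barrier of 88.5 kcal/mol above the product.

How high is the climb in the forward direction? The computed saddle point means a barrier above the separate reactants that comes to 69.8 kcal/mol. Here the blind forecast of 45.0 kcal/mol for the barrier came out 24.8 kcal/mol too low.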